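`CC[n:9]1[n:8][c:4](-c2ccccc2)[o:2][c:6]1=O`

Start with the groups. An ethyl group sits on N9, a phenyl group sits on C4, and C6 carries a carbonyl oxygen. You are looking at a five-membered ring that holds two nitrogens next to each other, one ring oxygen and two carbons. Here is the step as drawn: `CC[n:9]1[n:8][c:4](-c2ccccc2)[o:2][c:6]1=O>>CC[N-:9][N+:8]#[C:4]c1ccccc1.O=[C:6]=[O:2]`. The step drawn here, read from left to right, is a loss of carbon dioxide from a 1,3,4-oxadiazol-2(3H)-one to a nitrile imine.

Which bonds have to go? Read across the arrow and you see that C4-O2 breaks and N9-C6 breaks. C6 departs with O2 and its carbonyl oxygen as carbon dioxide, and N9, N8 and C4 remain joined in a chain that keeps the ethyl and phenyl groups.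

What would you guess from the structures alone? The forecaster reasoned that the barrier should pay for two ring bonds breaking in one step and for the lost delocalization of the ring. The forecaster expected the phenyl and ethyl groups to help the nitrile imine, and it judged that this dipole would still be high in energy. It reasoned that the formation of carbon dioxide would offset that price, so the reaction should end uphill.

Now for the numbers. One convention comes with them: unless something else is named, an energy here is an electronic energy at ωB97M-V/def2-TZVP on geometries from B3LYP-D3(BJ)/def2-SVP in the gas phase, and a barrier is counted from the minimum at the reactant end of the path. How high is the saddle point? The calculation finds a 60.1 kcal/mol barrier in electronic energy above the minimum at the reactant end of the path at ωB97M-V/def2-TZVP//B3LYP-D3(BJ)/def2-SVP in the gas phase. The blind forecast of 38.0 kcal/mol for the barrier in electronic energy above the minimum at the reactant end of the path at ωB97M-V/def2-TZVP//B3LYP-D3(BJ)/def2-SVP in the gas phase came out 22.1 kcal/mol too low.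

What happens as you leave the bare electronic energy? Zero-point energy brings you to a 57.1 kcal/mol barrier in electronic energy with zero-point energy above the minimum at the reactant end of the path at ωB97M-V/def2-TZVP//B3LYP-D3(BJ)/def2-SVP in the gas phase. On to enthalpy, where you read a 57.7 kcal/mol barrier in enthalpy above the minimum at the reactant end of the path at ωB97M-V/def2-TZVP//B3LYP-D3(BJ)/def2-SVP in the gas phase.

The free energy of activation is the Gibbs energy gap between the saddle point and the reactant minimum, the quantity a rate depends on. With harmonic modes throughout, you find a 56.0 kcal/mol barrier in free energy (harmonic, 1 atm) above the minimum at the reactant end of the path at ωB97M-V/def2-TZVP//B3LYP-D3(BJ)/def2-SVP in the gas phase. Treat the low modes after Grimme and you arrive at a 56.4 kcal/mol barrier in free energy (low modes after Grimme, 1 atm) above the minimum at the reactant end of the path at ωB97M-V/def2-TZVP//B3LYP-D3(BJ)/def2-SVP in the gas phase. What about the standard state? Harmonic modes give a 56.0 kcal/mol barrier in free energy (harmonic, 1 M) above the minimum at the reactant end of the path at ωB97M-V/def2-TZVP//B3LYP-D3(BJ)/def2-SVP in the gas phase. The Grimme treatment gives a 56.4 kcal/mol barrier in free energy (low modes after Grimme, 1 M) above the minimum at the reactant end of the path at ωB97M-V/def2-TZVP//B3LYP-D3(BJ)/def2-SVP in the gas phase.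

Where does the step lead? The step has a 49.0 kcal/mol reaction energy in electronic energy between the minima at the two ends of the path at ωB97M-V/def2-TZVP//B3LYP-D3(BJ)/def2-SVP in the gas phase. The same step shows a 42.8 kcal/mol reaction energy in electronic energy between the minima at the two ends of the path at B3LYP-D3(BJ)/def2-SVP in the gas phase. The blind forecast of 20.0 kcal/mol for the reaction energy in electronic energy between the minima at the two ends of the path at ωB97M-V/def2-TZVP//B3LYP-D3(BJ)/def2-SVP in the gas phase came out 29.0 kcal/mol too low.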